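We start at the board with what sits on the reacting atoms, and we draw one member whole: `C[C:5]([CH:8]=[CH2:2])=[CH2:6].c1cc(C[CH:7]=[O:1])co1>>C[C:5]1=[CH:8][CH2:2][O:1][C@H:7](Cc2ccoc2)[CH2:6]1`. The diene `[CH2:2]=[CH:8][C:5](=[CH2:6])C` has methylene ends at C2 and C6, and its methyl group stands on C5. The aldehyde carbon C7 carries O1, a hydrogen and a methylene, and that methylene carries the group we vary.

In all four members two new bonds form, C6-C7 and C2-O1, and a ring of six atoms closes. C7-O1 drops to a single bond. C6-C5 drops to a single bond, C8-C2 drops to a single bond, and C5-C8 rises to a double bond.

We write the four aldehydes in a row: `O=CCc1ccoc1`, `O=CCc1ccc(Br)cc1`, `O=CCc1ccco1` and `O=CCF`. Three of them carry a ring on the methylene, and the fourth carries a single atom. The 3-furyl and 2-furyl members share a five-membered ring, joined through different ring carbons: in the 2-furyl member the ring oxygen is bonded to the attaching carbon, and in the 3-furyl member one ring carbon stands between them. The 4-bromophenyl member carries a six-membered carbon ring with bromine opposite the attaching carbon. The fluoro member carries a fluorine atom.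

What should that do to the climb? The forecaster reasoned that the methyl group would make the diene electron-rich, and it reasoned that the barrier would fall as the aldehyde became a better acceptor. The forecaster expected the fluoro member to have the lowest barrier because fluorine on the carbon next to C7 would make the carbonyl carbon more electrophilic. The 2-furyl member should come next because its ring oxygen would act strongly from the attaching carbon. The forecaster thought that the 4-bromophenyl member would stand third, with a weak pull from its distant bromine and some dispersion contact from its size. The 3-furyl member should have the highest barrier because its ring oxygen would sit farther from the attaching carbon and its small ring would give the least activation.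

Time to turn to the calculation. Before we write any energy, here the level is ωB97M-V/def2-TZVP//B3LYP-D3(BJ)/def2-SVP in the gas phase, energies are told in electronic energy and a barrier is measured from the separated molecules, save where something else is named. The barriers themselves: the blind forecast that the barriers would rise in the order the fluoro member, the 2-furyl member, the 4-bromophenyl member and the 3-furyl member holds as far as the calculation tells them apart: in rising order of the barrier in electronic energy above the separated molecules at ωB97M-V/def2-TZVP//B3LYP-D3(BJ)/def2-SVP in the gas phase: the fluoro member, 20.8 kcal/mol; the 2-furyl member, 22.8 kcal/mol; the 3-furyl member, 24.1 kcal/mol, and the 4-bromophenyl member, 24.4 kcal/mol, about the same. We write beside them a range of 3.6 kcal/mol between the lowest and the highest value of the barrier in electronic energy above the separated molecules at ωB97M-V/def2-TZVP//B3LYP-D3(BJ)/def2-SVP in the gas phase in the series.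

Now the reaction energies. The ring closure of the 3-furyl aldehyde comes with a reaction energy for the 3-furyl member of -28.4 kcal/mol in electronic energy between the separate, relaxed molecules of the two sides at ωB97M-V/def2-TZVP//B3LYP-D3(BJ)/def2-SVP in the gas phase. For the 4-bromophenyl aldehyde we write down a reaction energy for the 4-bromophenyl member of -29.4 kcal/mol in electronic energy between the separate, relaxed molecules of the two sides at ωB97M-V/def2-TZVP//B3LYP-D3(BJ)/def2-SVP in the gas phase. The 2-furyl aldehyde brings a reaction energy for the 2-furyl member of -30.1 kcal/mol in electronic energy between the separate, relaxed molecules of the two sides at ωB97M-V/def2-TZVP//B3LYP-D3(BJ)/def2-SVP in the gas phase. Beside these goes a reaction energy for the fluoro member of -30.6 kcal/mol in electronic energy between the separate, relaxed molecules of the two sides at ωB97M-V/def2-TZVP//B3LYP-D3(BJ)/def2-SVP in the gas phase.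

Does the reaction energy go along with the barrier here?

Among the four members, in every pair that differs in both, the lower barrier in electronic energy above the separated molecules at ωB97M-V/def2-TZVP//B3LYP-D3(BJ)/def2-SVP in the gas phase goes with the lower reaction energy between the separate, relaxed molecules of the two sides; in two further pairs the barrier differs though the reaction energy does not.

We turn to the transition states. For this stretch, the bond orders are of Wiberg's kind, in the IAO basis and the charges are IAO charges, at B3LYP-D3(BJ)/def2-SVP. Take the forming bond at oxygen: in rising order of the length of C2-O1 at the transition state: the 3-furyl member, 2.04 Å, and the 2-furyl member, 2.05 Å, and the 4-bromophenyl member, 2.07 Å, about the same; the fluoro member, 2.11 Å. At the carbon end we find a C6-C7 distance of 2.03 Å at the transition state of the 3-furyl member, a C6-C7 distance of 2.03 Å at the transition state of the 4-bromophenyl member and a C6-C7 distance of 2.03 Å at the transition state of the 2-furyl member. The fluoro aldehyde shows a C6-C7 distance of 2.01 Å at the transition state of the fluoro member. C6-C7 is further along than C2-O1 at the transition state of the fluoro member. The transition state of the fluoro member is early. For the other three, the transition state of the 3-furyl member is central, the transition state of the 4-bromophenyl member is central and the transition state of the 2-furyl member is central.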